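Start from the drawing and ask what sits at the reacting atoms: `COC[CH2:4][OH:1].C1CC1[N:5]=[CH2:2]>>COC[CH:4]=[O:1].C1CC1[NH:5][CH3:2]`. As drawn, from left to right, this step is an uncatalysed transfer of two hydrogens from an alcohol to an imine. What is the alcohol? It is a two-carbon chain with a methoxy group at one end and the hydroxyl group at the other. C4 bears O1, H4 and the methylene that leads on to the methoxy oxygen, and O1 bears H1. What is the imine? C2 is a terminal methylene, doubly bonded to N5, and N5 carries a cyclopropyl group, a ring of three carbons, and no hydrogen. Which bonds change? H4 passes from C4 to C2: H4-C4 breaks and H4-C2 forms. H1 passes from O1 to N5: O1-H1 breaks and H1-N5 forms. C4-O1 rises to a double bond, and C2-N5 drops to a single bond. What comes out? The alcohol becomes methoxyacetaldehyde, with C4 as its carbonyl carbon, and the imine becomes an amine whose N5 holds the former H1, the cyclopropyl group and a methyl group made up of C2 and the former H4. Each barrier stands above the separated molecules; the level is B3LYP-D3(BJ)/def2-SVP throughout, and the kind of energy is electronic; the structures are the gas-phase ones throughout, and a solvent model is laid on them in single-point calculations. This step's barrier stands at 21.4 kcal/mol in the gas phase and at 21.7 kcal/mol in a conductor-like polarizable continuum model of toluene, a shift of +0.3 kcal/mol with the change of medium. Across the 167 steps counted in this class, the median shift of the barrier is +0.8 kcal/mol; eight of ten lie between +0.4 kcal/mol and +1.1 kcal/mol; this step belongs to those counted and lies below that span. For a further step that belongs to this class, the barrier in the conductor-like model of toluene is estimated as the one in the gas phase plus 0.8 kcal/mol, plus or minus 0.4 kcal/mol, the farthest that the span runs from its median; that margin is on the change of medium alone. With this step's own numbers the rule reads 21.4 kcal/mol plus 0.8 kcal/mol, or 22.2 kcal/mol, while the conductor-like model of toluene gives 21.7 kcal/mol; the gap, 0.5 kcal/mol, lies outside the margin; the barrier in the gas phase, left as it is, lies 0.3 kcal/mol from the value computed in the conductor-like model of toluene: nearer than the rule's estimate. B3LYP-D3(BJ)/def2-SVP puts this step's gas-phase barrier too low: on the same geometries ωB97M-V/def2-TZVP gives 31.9 kcal/mol.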